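How high is the barrier for the phenol ring to swing past the pyrazole in this molecule? Here is the drawing: `c1c(ccc(C(N)=O)c1)-c1[cH:11][c:12]([n:2](-[c:9]2[cH:1]ccc[c:6]2[OH:4])[n:10]1)-[c:7]1[cH:8]cc(c(O)c1)O`. The moving part is N2-C9, the bond from pyrazole nitrogen N2 to phenol carbon C9. The motion is the passage of two joined aromatic rings through one plane. Of the four atoms beside the axis, C12 bears an aryl ring, N10 is bare, C6 bears a hydroxy group and C1 bears a hydrogen. In the flat form C12 lines up with C1, and N10 with C6.

The forecaster began at the hydroxyl side, where O4-H4 on C6 sat beside the bare ring nitrogen N10, and reasoned that H4 could donate a hydrogen bond to the lone pair of N10. That bond, the forecaster thought, would pull the rings toward the same plane and hold the phenol on this face along the whole low-energy path. On the opposite edge, H1 on C1 faced C12 and its dihydroxyphenyl ring, which was itself turned away from the pyrazole, and the forecaster saw H1 pressing on C12, on C7 and on the face of that ring as the rings came level. The five-membered ring splayed its outer bonds apart, which seemed to soften this contact, and only a hydrogen was involved rather than a heavier group. The resting shape was therefore judged a compromise, turned from the plane by less than it would be without the hydrogen bond. Crossing the plane meant squeezing H1 against the aryl group while the hydrogen bond held or even improved, and the dihydroxyphenyl ring could turn further to ease the squeeze. The forecaster concluded that the barrier was small and the path a shallow double well.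

The coordinates and energies come from the neural network potential OrbMol v2. The angle between the two ring planes goes from about 45° in the starting form to 1° at the top of the barrier and to about 45° in the final form. For the twist at the start the guess came to 34°, about 11° too narrow. The zero is the starting form, in gas-phase electronic energy. The path crosses a saddle point 4.1 kcal/mol above the start. One initial conformer lies behind the barrier. The guess of 2.0 kcal/mol for the barrier lay 2.1 kcal/mol too low. The end lies at 0.1 kcal/mol against the start, which counts as level. On the edge where C12 faces C1, the closest contact at the top of the barrier is C7···H1 at 2.27 Å. Where N10 passes C6, N10···H4 closes to 1.69 Å at the top of the barrier. At the top of the barrier the torsion C12-N2-C9-C6 comes to -179°. N2-C9 moves from 1.42 Å through 1.44 Å at the top of the barrier to 1.42 Å. The potential imitates ωB97M-V with def2-TZVPD. The group joined through C12-C7 turns as well, and C6-O4 turns as well on the way. Only this passage was computed, not the one that brings C12 past C6.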